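Which bonds does the step drawn below make between its two reactants, and what does each reacting atom carry with it into the product? In `[O-:5][N+:2]#[C:8]C1CC1`, C8 carries a cyclopropyl group and is triply bonded to N2, which bears a formal positive charge and is joined to O5, which bears a formal negative charge. In `[CH:4]#[C:1]OC`, C1 carries a methoxy group through its oxygen, C4 carries a hydrogen, and these two carbons are triply bonded. The step as drawn is `C1CC1[C:8]#[N+:2][O-:5].CO[C:1]#[CH:4]>>CO[c:1]1[c:8](C2CC2)[n:2][o:5][cH:4]1`. The step drawn here, read from left to right, is a 1,3-dipolar cycloaddition of a nitrile oxide to an alkyne. The product `CO[c:1]1[cH:4][o:5][n:2][c:8]1C1CC1` is an isoxazole, a five-membered ring of C1, C8, N2, O5 and C4. Two bonds form: C8-C1 is new between the nitrile oxide carbon and the methoxy-bearing alkyne carbon, and O5-C4 is new between the oxygen and the hydrogen-bearing alkyne carbon. The drawing has no bond that breaks. C8-N2 and C1-C4, each triple on the reactant side, are drawn double in the ring. The cyclopropyl group on C8 and the methoxy group on C1 stand on neighbouring ring atoms, and the hydrogen on C4 stands on the ring carbon bonded to O5. The formal charges on N2 and O5 are absent from the product. One set of geometries, optimised at B3LYP-D3(BJ)/def2-SVP, serves both levels; reaction energies are differences between the separate, relaxed molecules of the two sides; the comparison is of electronic energies in the gas phase. This step's reaction energy reads -82.6 kcal/mol at M06-2X/def2-TZVP and -87.6 kcal/mol at ωB97M-V/def2-TZVP: a shift of -5.0 kcal/mol. For this class (231 counted steps), the median shift is -4.8 kcal/mol and eight of ten fall between -5.4 kcal/mol and -3.9 kcal/mol; this step, one of those counted, lies inside that span. With a further step of this class in hand, the reaction energy at ωB97M-V/def2-TZVP is estimated as the one at M06-2X/def2-TZVP less 4.8 kcal/mol, usually to within 0.9 kcal/mol (how far that span reaches from its median); the margin is on the shift between the two levels alone, not on how accurate either level is. For this step the rule yields -82.6 kcal/mol less 4.8 kcal/mol, that is -87.4 kcal/mol, where ωB97M-V/def2-TZVP gives -87.6 kcal/mol, a gap of 0.2 kcal/mol, inside the margin.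

How often such an estimate holds was counted on some computed cases of the class; for further cases it may hold less often.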